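Can you take me through these two reactions, from the drawn structures to what the calculation finds for each?

Let us start with both as drawn: the first reaction is `C[CH:5]=[CH2:8].NN(N)[CH:9]=O>>C[CH2:5][CH2:8][C:9](=O)N(N)N`, and the second reaction is `C=[CH:4][CH:10]=O.C/[CH:3]=[CH:7]\N>>C=[CH:4][C@H:3](C)[C@H:7](N)[CH:10]=O`.

Take the first reaction slowly, one atom at a time. It begins with a three-carbon alkene and a formyl compound. In the alkene, a methyl group hangs on C5, and a double bond joins C5 to the end carbon C8. In the formyl compound, the carbon C9 carries a doubly bonded oxygen, the hydrogen H9 and a central nitrogen, and that nitrogen bears two amino groups. Hydrogens sit on the methyl group, on C5 and C8, and on both amino groups, and H9 sits on C9.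

Four bonds change. C9-H9 breaks. C5-H9 forms, so H9 changes partners and lands on the inner alkene carbon. C8-C9 forms, which joins the end of the alkene to the carbonyl carbon. C8-C5 drops to a single bond. The ring at the transition state consists of these four reacting atoms: C5, C8, C9 and H9.

Now look at what stands at the end. An unbranched chain of four carbons runs from the methyl group through C5 and C8 to C9. The alkene is gone, and the formyl group has become an acyl group on the central nitrogen. The carbonyl oxygen and both amino groups come through as drawn.

Each barrier is counted from the separated molecules; all stand at ωB97M-V/def2-TZVP on geometries from B3LYP-D3(BJ)/def2-SVP in the gas phase. Temperature 298.15 K; zero-point and thermal terms from a frequency calculation at B3LYP-D3(BJ)/def2-SVP. From electronic energy to free energy, the first reaction's barrier in kcal/mol reads 63.1 (electronic energy), 63.2 (zero-point energy added), 62.1 (enthalpy), 76.4 (free energy, harmonic, 1 atm), 74.4 (free energy, low modes after Grimme, 1 M).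

The second reaction begins with an unsaturated aldehyde and an amino alkene. In the aldehyde, the aldehyde carbon C10 is joined to C4, and C4 and its methylene end make up a vinyl group. In the amino alkene, C3 bears a methyl group, C7 bears an amino group, and a double bond joins C3 to C7, with the methyl and amino groups drawn cis. Hydrogens sit on the methylene end, on C4 and C10, on C3 and C7, on the methyl group and on the amino group.

Again four bonds change, and here the bond that breaks joins two carbons. C10-C4 breaks. C3-C4 forms, so the vinyl group moves from C10 onto C3. C7-C10 forms, which links the aldehyde carbon to the carbon with the amino group. C7-C3 drops to a single bond. The ring at the transition state consists of C3, C4, C7 and C10.

At the end, C3 carries the methyl and vinyl groups, and C7 carries the amino group and the aldehyde group. Both of these carbons are drawn as stereocentres. The vinyl group and the aldehyde group both survive, each on a new carbon, and every hydrogen stays on the atom it started on.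

For the second reaction, in kcal/mol: 58.2 in electronic energy, 59.4 with zero-point energy, 58.1 as an enthalpy, 73.1 as a free energy (harmonic, 1 atm), 71.1 as a free energy (low modes after Grimme, 1 M).

At 298.15 K a move of the standard state from 1 atm to 1 M takes 1.9 kcal/mol (RT ln 24.46) off both free-energy barriers: two molecules become one saddle point in each reaction. What is left of the last step once the standard state is set aside, about 0.0 in the first reaction and about -0.1 kcal/mol in the second, is the low modes' treatment after Grimme.

Lay the two drawings next to each other. In both, the double bond of an alkene ends as a single bond, a new carbon-carbon bond reaches a carbonyl carbon, and the reacting atoms make a ring of four atoms. They part in what travels: a hydrogen from the formyl group in the first reaction, a vinyl group from the aldehyde in the second reaction. They part in the nitrogen as well, which stands on the carbonyl carbon in the first reaction and on the alkene in the second reaction. The product of the second reaction is drawn with stereocentres, and the product of the first reaction has none.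

With the travelling hydrogen and the travelling vinyl group in view, one or more of the bonds that form or break in the first reaction end at a hydrogen atom, in the second reaction none does; both start from two molecules and end as one; the two are paired because their electronic barriers lie within 5.0 kcal/mol, their heavy atoms within three, they share no molecule and are not of one class. The first reaction's barrier is the higher in both: by 4.9 kcal/mol in electronic energy and by 3.3 kcal/mol in free energy (low modes after Grimme, 1 M), a gap narrower by 1.6 kcal/mol. Zero-point energy gives -1.1, the step to enthalpy +0.2, the step to free energy -0.7 and the last step 0.0 kcal/mol to the first reaction's barrier less the second's; a plus raises the first reaction's barrier against the second's. The largest of the four parts is that of zero-point energy; that step leads in 57 of every 100 pairs of this kind (a hydrogen at the changing bonds in one reaction alone; both from two molecules to one) chosen as this one is, computed alike, in which one step leads at all. Adding zero-point energy moves the first reaction's barrier by +0.1 and the second reaction's by +1.2 kcal/mol: the first reaction's step is the lower.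

C9-H9, the bond that breaks, sits in the formyl group on the central nitrogen, where it joins the carbonyl carbon to its hydrogen.

As drawn, the first reaction starts with eleven bonds to hydrogen, the second with eleven. The first reaction has eleven modes above 2,500 cm-1 in the two separate molecules and ten at the saddle point; the second has eleven and eleven; in both the first count equals the number of bonds to hydrogen atoms; the first reaction has one such mode fewer at its saddle point and one bond to hydrogen that breaks, C9-H9; the second reaction has none fewer and none that breaks. Of the two zero-point steps the modes above 2,500 cm-1 give -4.3 in the first reaction and -0.3 kcal/mol in the second, the lower in the first reaction; all other modes together give +4.4 in the first and +1.5 kcal/mol in the second. What the modes above 2,500 cm-1 take in the first reaction, all other modes together about give back. As in 67 of 100 pairs of this kind, the reaction with a hydrogen among the atoms whose bonds form or break has the lower zero-point step; this share is counted over all pairs of the kind, and asks only which zero-point step is the lower.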